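Before anything is computed, what do the drawn structures actually say? The first molecule is `C/[N+:9]([O-:7])=[CH:2]/c1ccc(Cl)cc1`: C2 carries one hydrogen and a chloroaryl group and is double-bonded to N9, N9 bears a methyl group and the formal positive charge, and O7 bears the formal negative charge. The second molecule is `CS[C:6]#[C:5]C`: C6 carries the methylthio group, C5 carries a methyl group, and a triple bond joins the two. Each end of that triple bond has its own neighbour. The open question is which alkyne carbon meets C2 and which meets O7.

The drawing allows two answers. On the methylthio-bearing carbon at oxygen path, drawn as `C/[N+:9]([O-:7])=[CH:2]/c1ccc(Cl)cc1.CS[C:6]#[C:5]C>>CS[C:6]1=[C:5](C)[C@H:2](c2ccc(Cl)cc2)[N:9](C)[O:7]1`, C2-C5 forms and O7-C6 forms. On the methylthio-bearing carbon at carbon path, drawn as `C/[N+:9]([O-:7])=[CH:2]/c1ccc(Cl)cc1.CS[C:6]#[C:5]C>>CS[C:6]1=[C:5](C)[O:7][N:9](C)[C@H:2]1c1ccc(Cl)cc1`, C2-C6 forms and O7-C5 forms. Each product has a ring of five atoms, made of C2, N9, O7 and the two alkyne carbons, and in each C2-N9 drops to a single bond and C5-C6 drops to a double bond. In the first product C6 sits between O7 and C5; in the second it sits between C2 and C5. The drawing says nothing about the height of either saddle point.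

The forecaster reasoned that sulfur would donate a lone pair into the triple bond. It reasoned that this donation would push electron density onto C5, and that C5 should then be the nucleophilic end. The forecaster thought that C6 would be the comparatively electron-poor end, and that it should receive the nucleophilic O7. The forecaster argued that the best frontier match would join C5 to C2 and C6 to O7. The methylthio group would also stand beside the aryl-bearing carbon on the rival path, and the forecaster judged that this would reinforce the same preference. The forecaster expected that the methylthio-bearing carbon at oxygen path would have the lower barrier, and that the gap would be clear.

What follows is electronic energy at ωB97M-V/def2-TZVP on geometries from B3LYP-D3(BJ)/def2-SVP in the gas phase, with each barrier counted from the separated molecules, wherever nothing else is named. On the order of the two barriers, the blind forecast that the methylthio-bearing carbon at oxygen path would have the lower barrier does not hold: the barrier in electronic energy above the separated molecules at ωB97M-V/def2-TZVP//B3LYP-D3(BJ)/def2-SVP in the gas phase on the methylthio-bearing carbon at oxygen path, 16.5 kcal/mol, is higher than that on the methylthio-bearing carbon at carbon path, 12.7 kcal/mol. The blind forecast of 3.0 kcal/mol for the gap by which the methylthio-bearing carbon at oxygen path would lie below the other, both barriers taken in electronic energy above the separated molecules at ωB97M-V/def2-TZVP//B3LYP-D3(BJ)/def2-SVP in the gas phase, came out 6.8 kcal/mol too large.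

What has to be known next is the gap itself, stated as the calculation has it. The barrier in electronic energy above the separated molecules at ωB97M-V/def2-TZVP//B3LYP-D3(BJ)/def2-SVP in the gas phase of the methylthio-bearing carbon at carbon path lies 3.8 kcal/mol below that of the methylthio-bearing carbon at oxygen path. The methylthio-bearing carbon at carbon path is favoured over the methylthio-bearing carbon at oxygen path, of the paths computed.

What happens at the two saddle points? The terms need fixing before that question can be answered. By bond order is meant the Wiberg bond order in the IAO basis, by charge the IAO charge, at B3LYP-D3(BJ)/def2-SVP. How far has each saddle point come from the separated molecules? The transition state is early in both paths.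

Does one new bond run in front of the other on the path with sulfur at carbon? At the transition state of the methylthio-bearing carbon at carbon path, O7-C5 and C2-C6 are about equally far along. And how evenly are the two new bonds made on each path? The synchronicity at the transition state of the methylthio-bearing carbon at carbon path, 0.99, is larger than that at the transition state of the methylthio-bearing carbon at oxygen path, 0.89.

Do the share of bond change, or the charges at the two ends of the forming ring on the first molecule, tell the saddle points apart? The two paths are about the same in the mean share of their change in bond order that the two forming bonds have made, the charge on C2 and the charge on O7, all at the transition state.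

What charge do the two alkyne carbons carry? One saddle point holds C5 with a charge of -0.10 e at the transition state of the methylthio-bearing carbon at oxygen path beside C6 with a charge of -0.18 e. The other holds C6 with a charge of -0.29 e at the transition state of the methylthio-bearing carbon at carbon path beside C5 with a charge of 0.01 e.

How do the two rings compare once they are closed and relaxed? The reaction energy in electronic energy between the separate, relaxed molecules of the two sides at ωB97M-V/def2-TZVP//B3LYP-D3(BJ)/def2-SVP in the gas phase on the methylthio-bearing carbon at oxygen path, -46.3 kcal/mol, is higher than that on the methylthio-bearing carbon at carbon path, -50.4 kcal/mol.

A final check: the barrier in electronic energy above the separated molecules at B3LYP-D3(BJ)/def2-SVP in the gas phase on the methylthio-bearing carbon at oxygen path, 11.3 kcal/mol, is higher than that on the methylthio-bearing carbon at carbon path, 8.6 kcal/mol.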